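`CCO/[CH:7]=[CH:3]/[CH:1]=[CH:2]/CCC[CH:4]=[CH2:6]`

An ethoxy group sits on C7, which ends the chain C7, C3, C1, C2 of alternating double and single bonds. What sits on the other end? C2 carries a tether of three methylene groups, and that tether runs to C4, whose neighbour C6 is a terminal methylene. C1 and C3 bear hydrogen alone. The drawing, then: `CCO/[CH:7]=[CH:3]/[CH:1]=[CH:2]/CCC[CH:4]=[CH2:6]>>CCO[C@@H:7]1[CH2:6][C@@H:4]2CCC[C@@H:2]2[CH:1]=[CH:3]1`.

Which bonds must change? C2-C4 and C7-C6 form, and these are the two new bonds. C1-C3 rises to a double bond, while C2-C1 and C3-C7 drop to single bonds, and C4-C6 drops to a single bond. The product as drawn holds a six-membered ring fused to a five-membered ring. The step drawn here, read from left to right, is an intramolecular Diels-Alder reaction.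

What would the structures alone lead one to expect? The forecaster reasoned that the ethoxy group should give a modest push to an alkene with no acceptor group. The forecaster concluded that the two new bonds should be weakly polarized against each other, so the path should run in one stage. The forecaster argued that the short tether should hold C4 close to C2, so C2-C4 should change before C7-C6. The forecaster expected the missing activation at C4-C6 to cost energy, and it thought that the tether should spare much of the cost of bringing the partners together. The forecaster judged that a strongly exothermic step should put the transition state at a central place on the path.

Now the calculation. The setting, unless another is named: electronic energy, B3LYP-D3(BJ)/def2-SVP, the gas phase, with a barrier measured from the minimum at the reactant end of the path. By bond order is meant the Wiberg bond order in the IAO basis.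

How far apart do C2 and C4, and C7 and C6, stand at the top of the climb? At 47% of the stretch of the path in which the bonds change, the electronic energy at B3LYP-D3(BJ)/def2-SVP in the gas phase is 20.3 kcal/mol above the minimum at the reactant end of the path, with C2-C4 at 2.23 Å (bond order 0.37), C7-C6 at 2.18 Å (0.39). Where on the stretch does that top lie? The transition state comes at 47% of the stretch of the path in which the bonds change. The blind forecast that the transition state would be central does not hold: judged by how far the bond changes have come at the transition state, 38% on average (under 40% early, over 60% late), the transition state is early; the per cent of the stretch says where it lies on the way, which is another measure.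

Does C2-C4 run ahead of C7-C6? C2-C4 is half changed at 54% of the stretch of the path in which the bonds change, and C7-C6 is half changed at 54% of that stretch. The blind forecast that C2-C4 would change before C7-C6 along the path does not hold: along the path C7-C6 and C2-C4 change together. How many stages does the path have? The forecast that the path would run in one stage holds: the path has a single stage.

How high is the climb? The calculation arrives at a barrier that comes to 24.9 kcal/mol in electronic energy above the minimum at the reactant end of the path at ωB97M-V/def2-TZVP//B3LYP-D3(BJ)/def2-SVP in the gas phase. Beside it stands a barrier that comes to 20.3 kcal/mol in electronic energy above the minimum at the reactant end of the path at B3LYP-D3(BJ)/def2-SVP in the gas phase. The blind forecast of 23.0 kcal/mol for the barrier in electronic energy above the minimum at the reactant end of the path at B3LYP-D3(BJ)/def2-SVP in the gas phase was 2.7 kcal/mol too high.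

What is left of the gaps at C2-C4 and C7-C6 further along? At 100% of the stretch of the path in which the bonds change, the electronic energy at B3LYP-D3(BJ)/def2-SVP in the gas phase is 17.9 kcal/mol below the minimum at the reactant end of the path, with C2-C4 at 1.66 Å (bond order 0.93), C7-C6 at 1.63 Å (0.93). From the point at 100% of that stretch the energy has 14.5 kcal/mol yet to fall to the minimum at the product end of the path. The step as a whole has a reaction energy of -32.4 kcal/mol in electronic energy between the minima at the two ends of the path at B3LYP-D3(BJ)/def2-SVP in the gas phase.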